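`C[B:2](C)[C@H:5]1[CH:8]=[CH:7][CH:6]=[C:3]1c1ccoc1>>C[B:2](C)[C@@H:8]1[CH:5]=[C:3](c2ccoc2)[CH:6]=[CH:7]1`

`C[B:2](C)[C@H:5]1[CH:8]=[CH:7][CH:6]=[C:3]1C1CC1>>C[B:2](C)[C@@H:8]1[CH:5]=[C:3](C2CC2)[CH:6]=[CH:7]1`

As drawn, from left to right, either reaction is a [1,5]-sigmatropic shift of a boryl group around a cyclopentadiene ring.

Same in both members: each reactant is a cyclopentadiene, a five-membered all-carbon ring with two ring double bonds. B2 carries two methyl groups and is attached to C5, the one saturated ring carbon, which also bears one hydrogen. Going round the ring from C5, the atoms are C8, C7, C6 and C3, with the double bonds at C8-C7 and C6-C3. The bond changes are the same in both members: B2-C8 forms and B2-C5 breaks. In the same step C5-C3 rises to a double bond, C7-C6 rises to a double bond, C8-C7 drops to a single bond and C6-C3 drops to a single bond. The one thing that differs is the group on C3: a 3-furyl group in the 3-furyl member, a cyclopropyl group in the cyclopropyl member. The furyl ring is five-membered and holds one oxygen; the cyclopropyl ring is a three-membered carbon ring. C3 is bonded directly to C5 and stands two bonds from C8, so the group sits next to C5, the atom that loses boron. Each product is again a cyclopentadiene, with B2 on C8, the group on C3, and C5 a ring carbon with one hydrogen, double-bonded to C3.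

The level B3LYP-D3(BJ)/def2-SVP and the gas phase apply to every barrier here; the geometries come from B3LYP-D3(BJ)/def2-SVP for both kinds of energy, the harmonic frequencies from the same level; for either member a barrier is the height above the reactant at its lowest located minimum; two barriers that lie 1.0 kcal/mol or less apart count as too close to call; the free energies are for 298.15 K, each molecule taken as an ideal gas at 1 atm.

The barriers in electronic energy are 4.7 kcal/mol for the 3-furyl member and 3.6 kcal/mol for the cyclopropyl member: the cyclopropyl member has the lower barrier, by 1.1 kcal/mol.

The 3-furyl member comes to a barrier of 5.5 kcal/mol in free energy, the cyclopropyl member to one of 4.2 kcal/mol; the gap is 1.3 kcal/mol, and the lower barrier is the cyclopropyl member's.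

The change from electronic energy to free energy moves the 3-furyl member's barrier by +0.8 kcal/mol and the cyclopropyl member's by +0.6 kcal/mol: the gap (the cyclopropyl member's barrier less the 3-furyl member's) goes from -1.1 kcal/mol to -1.3 kcal/mol and so moves by 0.2 kcal/mol.

With 71 pairs of 53 reactions of this class counted, a gap moves by 0.3 kcal/mol in the median where a barrier moves by 0.6 kcal/mol (sizes alone), and by 0.7 kcal/mol or less in eight pairs of ten; 45 of the pairs have a gap that is called in electronic energy: in free energy the order is kept in 36 of these, turned round in none and too close to call in 9; this pair is one of those counted.

Should a further pair of this class come up, the gap in electronic energy stands for the gap in free energy, give or take 0.7 kcal/mol in eight cases of ten; the barriers themselves move at least twice as far: 0.6 kcal/mol in the median against 0.3 kcal/mol; the 0.7 kcal/mol comes from the spread of the gaps' moves and says nothing of the error of the harmonic treatment.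

Worked on this pair: a move of 0.2 kcal/mol, within the allowance of 0.7 kcal/mol; the pair's order holds: the cyclopropyl member has the lower barrier in electronic energy and in free energy.

How often such an estimate holds was counted on some computed cases of the class; for further cases it may hold less often.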